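At the reactant end of the path stand two molecules, each with all its drawn bonds intact, and the reaction as drawn is `COC(=O)[C:3](C(C)=O)=[N+:1]=[N-:4].C/[CH:7]=[CH:8]\[N+](=O)[O-]>>COC(=O)[C@:3]1(C(C)=O)[N:1]=[N:4][C@H:8]([N+](=O)[O-])[C@@H:7]1C`.

The step drawn here, read from left to right, is a 1,3-dipolar cycloaddition of a diazo compound to an alkene.

In the diazo compound, C3 carries a methyl ester group and an acetyl group and is joined to N1, which is joined in turn to the terminal N4. N1 bears a formal positive charge and N4 a formal negative charge. C3 has no hydrogen. In the alkene, a double bond joins C7 and C8; C7 carries a methyl group and C8 a nitro group, and each of the two has one hydrogen.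

The labels show what has to change. Two bonds form: C3-C7 and N4-C8. Four atoms carry them: C3, C7, N4 and C8. C3-N1 drops to a single bond, and C7-C8 drops to a single bond. The drawn product holds a five-membered ring with a nitrogen-nitrogen double bond. Going round it, the atoms are C3, N1, N4, C8 and C7. The ester and acetyl groups stay on C3, the methyl group stays on C7 and the nitro group stays on C8. C3, C7 and C8 are drawn as stereocentres, and N1 and N4 carry no formal charge in the product.

Throughout, the level is B3LYP-D3(BJ)/def2-SVP in the gas phase, the energies are given in electronic energy and a barrier is counted from the complex of the two partners, unless something else is named. By bond order is meant the Wiberg bond order in the IAO basis.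

Where does the transition state lie? The transition state is reached at 47% of the stretch of the path in which the bonds change.

How high does it stand? For this step the calculation finds a barrier of 27.6 kcal/mol above the complex of the two partners, in electronic energy at B3LYP-D3(BJ)/def2-SVP in the gas phase. Right beside it stands a barrier of 29.7 kcal/mol above the complex of the two partners, in electronic energy at ωB97M-V/def2-TZVP//B3LYP-D3(BJ)/def2-SVP in the gas phase.

What do C3-C7 and N4-C8 look like at that point? At 47% of the stretch of the path in which the bonds change, the electronic energy at B3LYP-D3(BJ)/def2-SVP in the gas phase is 27.6 kcal/mol above the complex of the two partners, with C3-C7 at 2.13 Å (bond order 0.44), N4-C8 at 2.14 Å (0.37).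

How far have the two forming bonds come, taken as a pair, at the transition state? At the transition state the two forming bonds stand, on average, at 42% of their change in bond order; under 40% counts as early and over 60% as late, so it is central; the per cent of the stretch measures something else, the place on the way.

Along the path the bonds change in one stage.

The bonds to look at next are C3-C7 and N4-C8. At 98% of the stretch of the path in which the bonds change, the electronic energy at B3LYP-D3(BJ)/def2-SVP in the gas phase is 3.8 kcal/mol above the complex of the two partners, with C3-C7 at 1.61 Å (bond order 0.91), N4-C8 at 1.59 Å (0.90).

The path goes on beyond the point at 98% of that stretch: the energy there is still 9.3 kcal/mol above the minimum at the product end of the path. The calculation gives a reaction energy that comes to -5.5 kcal/mol between the minima at the two ends of the path, in electronic energy at B3LYP-D3(BJ)/def2-SVP in the gas phase. This step's reaction energy is better taken from ωB97M-V/def2-TZVP, which on the same geometries gives -13.7 kcal/mol.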